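What a forecaster had in hand for this step was limited: the structures, the bonds that change, the level of theory, the medium and the question asked, and no number of the calculation. The step is drawn as `CC[CH:1]=[N+:9]=[N-:3].C[C:2]#[C:5]C>>CC[C@H:1]1[N:9]=[N:3][C:5](C)=[C:2]1C`. As drawn, from left to right, this step is a 1,3-dipolar cycloaddition of a diazo compound to an alkyne. Partner A is `CC[CH:1]=[N+:9]=[N-:3]`, which bears C1, N3 and N9, and partner B is `C[C:2]#[C:5]C`, which bears C2 and C5.

The drawing itself can be read plainly. C1 carries an ethyl group and a hydrogen, and it is bonded to N9, which is bonded in turn to the terminal N3. The drawing puts a formal positive charge on N9 and a formal negative charge on N3. C2 and C5 are the two carbons of the triple bond, and each carries a methyl group. Two bonds form, C1-C2 and N3-C5, so C1, N9, N3, C5 and C2 close a five-membered ring in the product. In that ring N9 and N3 are joined by a double bond, and C2 and C5 are joined by another, while C1-N9 has dropped from a double to a single bond. What the drawing leaves open is the cost of reaching the saddle point, the lengths of the forming bonds there, and where that point stands between the two ends of the path.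

The forecaster reasoned that the barrier would be set by the distortion the partners would need and by the quality of their frontier-orbital match. It expected the two methyl groups to make partner B more electron-rich than a bare alkyne, and it argued that this would weaken the match with the electron-rich diazo unit. It thought that the ethyl group on C1 would add a further cost. It reasoned that C1 would be the nucleophilic end of the dipole, and it expected the bond at C1 to be the more advanced of the two. The forecaster reasoned that the step would be strongly downhill because two weak pi bonds would be traded for two sigma bonds and a ring. It expected the transition state to resemble the separated reactants, with both forming bonds still long. From all this it guessed one figure for the barrier and one length for each forming bond, and it judged that the transition state would be early.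

The calculation can now speak to each of these items. The level is PBE0-D3(BJ)/def2-TZVP//B3LYP-D3(BJ)/def2-SVP in the gas phase, the energies are given in enthalpy and a barrier is counted from the separated molecules, unless something else is named. The saddle point of this step has a single imaginary frequency of 441i cm-1, and the path has a single stage. At that point the reacting atoms form a ring of five atoms. C1-C2 makes up 59% of the stretching of the two forming bonds in the imaginary mode, and N3-C5 makes up 41% of the stretching of the two forming bonds in the imaginary mode.

How high is the climb to this structure? The calculation arrives at a 16.6 kcal/mol barrier above the separated molecules, in enthalpy at PBE0-D3(BJ)/def2-TZVP//B3LYP-D3(BJ)/def2-SVP in the gas phase. The blind forecast of 20.0 kcal/mol for the barrier in enthalpy above the separated molecules at PBE0-D3(BJ)/def2-TZVP//B3LYP-D3(BJ)/def2-SVP in the gas phase was 3.4 kcal/mol too high. The step as a whole comes with a -57.1 kcal/mol reaction energy between the separate, relaxed molecules of the two sides, in enthalpy at PBE0-D3(BJ)/def2-TZVP//B3LYP-D3(BJ)/def2-SVP in the gas phase.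

Turning to the geometry, the optimised structure has a C1-C2 distance of 2.27 Å at the transition state. The forecast of 2.25 Å for C1-C2 was 0.02 Å too short, which counts as a hit. The second forming bond appears in the same structure with an N3-C5 distance of 2.33 Å. The forecast of 2.45 Å for N3-C5 was 0.12 Å too long, which counts as a hit. The ring of the product closes with a C1-C2 distance of 1.50 Å at the product end of the path and an N3-C5 distance of 1.43 Å.

How far along the path does the saddle point stand? Bond orders are Wiberg bond orders in the IAO basis and charges are IAO charges, at B3LYP-D3(BJ)/def2-SVP. The bond order of C1-C2 at the transition state, 0.29, and that of N3-C5, 0.24, are about the same. Within partner A and partner B, the same structure has a C1-N9 bond order of 1.30 at the transition state, a C2-C5 bond order of 2.50 and an N9-N3 bond order of 2.27. C1-C2 has made 29% of its change in bond order, and N3-C5 has made 22% of its change in bond order. On average the two forming bonds stand at 26% of their change in bond order, with a synchronicity of 0.87 at the transition state. On the position of the saddle point along the path, the blind forecast that the transition state would be early holds: the saddle point is early.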